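Student: How far does the barrier of this ethyl shift differ from one level of theory to the next?

Tutor: Start with the structures. The reactant is `[H]/[O+:8]=[C-:6]/[C:7](=C/C)[CH2:3]C`. C6 carries the formal negative charge and is joined to O8, which bears a hydrogen and the formal positive charge. Next to C6 sits C7, which holds a double bond to a carbon bearing a methyl group and also holds the methylene carbon C3 of an ethyl group. The product is `CC=[C:7]=[C:6]([OH:8])[CH2:3]C`. Here the ethyl group stands on C6, O8 is a plain hydroxyl group, and C7 has two double bonds, one on each side. The bookkeeping is short. C3-C6 forms. C3-C7 breaks. C6-O8 drops to a single bond, and C6-C7 rises to a double bond. At the saddle point C3, C6 and C7 make up a three-membered ring of reacting atoms, and O8 lies outside that ring.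

The saddle point and the minima on both sides of it were optimised at B3LYP-D3(BJ)/def2-SVP; every other level enters as a single point on those geometries. That leaves three questions. What does the dispersion term do to the barrier? What does the change to another level do to it? And how high is the barrier at each level?

Before any energy, the convention: barriers are counted from the minimum at the reactant end of the path; unless something else is named they are given in electronic energy, in the gas phase, at B3LYP-D3(BJ)/def2-SVP.

Take the dispersion term as the opening shift: at B3LYP-D3(BJ)/def2-SVP, in electronic energy, the D3(BJ) dispersion term moves the barrier, counted from the minimum at the reactant end of the path, by 0.2 kcal/mol, which counts as about the same. Next comes a change of both functional and basis set: going from B3LYP-D3(BJ)/def2-SVP to M06-2X/def2-TZVP//B3LYP-D3(BJ)/def2-SVP, in electronic energy in the gas phase, lowers the barrier, counted from the minimum at the reactant end of the path, by 1.5 kcal/mol.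

Now the barriers themselves, in that order of levels: on the geometries optimised at B3LYP-D3(BJ)/def2-SVP, the saddle point's and those of the minima on both sides, the barrier in electronic energy above the minimum at the reactant end of the path in the gas phase comes to 45.2 kcal/mol at B3LYP-D3(BJ)/def2-SVP, 45.4 kcal/mol at B3LYP/def2-SVP, 43.7 kcal/mol at M06-2X/def2-TZVP and 46.3 kcal/mol at ωB97M-V/def2-TZVP.

The reaction energy is a separate matter, and here the calculation on the optimised minima yields a -23.6 kcal/mol reaction energy in electronic energy between the minima at the two ends of the path at B3LYP-D3(BJ)/def2-SVP in the gas phase. Leaving the dispersion term out, one obtains a -24.9 kcal/mol reaction energy in electronic energy between the minima at the two ends of the path at B3LYP/def2-SVP//B3LYP-D3(BJ)/def2-SVP in the gas phase. The third level in the row has a -24.4 kcal/mol reaction energy in electronic energy between the minima at the two ends of the path at M06-2X/def2-TZVP//B3LYP-D3(BJ)/def2-SVP in the gas phase. The row closes with a -21.5 kcal/mol reaction energy in electronic energy between the minima at the two ends of the path at ωB97M-V/def2-TZVP//B3LYP-D3(BJ)/def2-SVP in the gas phase.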